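The bonds to look for in `O=[S@:8](c1ccc(C(F)(F)F)cc1)[O:4][CH2:6][CH:1]=[CH2:2]>>O=[S@@:8](c1ccc(C(F)(F)F)cc1)([CH2:2][CH:1]=[CH2:6])=[O:4]` are two: C2-S8 has to be made and C6-O4 has to be broken. The step drawn here, read from left to right, is a [2,3] rearrangement of an allyl sulfinate to an allyl sulfone. The reactant is built around S8, which carries three groups as drawn: a doubly bonded oxygen with no label, a singly bonded O4 and a benzene ring. That ring bears a trifluoromethyl group para to S8. S8 is drawn as a stereocentre in the sulfinate. O4 links S8 to the allyl chain through C6, a methylene carbon. C6 is singly bonded to C1, which carries one hydrogen, and C2-C1 is the double bond of the chain, with C2 as its methylene end. C2 lies at the other end of the chain from O4. At the saddle point the reacting atoms form a ring of five atoms. In the product, C2 is a methylene carbon between S8 and C1, and C2-C1 drops to a single bond. C1-C6 rises to a double bond, with C6 as the new methylene end of the alkene. O4-S8 rises to a double bond, and S8 now bears two doubly bonded oxygens, the aromatic ring and C2. Gas phase, electronic energies, barriers from the reactant at its lowest located minimum; the geometries come from B3LYP-D3(BJ)/def2-SVP. From B3LYP/def2-SVP to B3LYP-D3(BJ)/def2-SVP this step's barrier goes from 35.4 kcal/mol to 35.1 kcal/mol: by -0.3 kcal/mol. The 38 steps of its class computed alike show -1.1 kcal/mol in the median for that change, eight of ten between -2.2 kcal/mol and -0.3 kcal/mol: this step lies at the upper edge of that span. Add the class's median to a barrier at B3LYP/def2-SVP: in eight of ten or more of these steps the sum lay within 1.1 kcal/mol of the barrier at B3LYP-D3(BJ)/def2-SVP; on a next step of the class allow for as much. If nothing is added, this step's barrier at B3LYP/def2-SVP is 0.3 kcal/mol off the one at B3LYP-D3(BJ)/def2-SVP; once the median is added the distance is 0.8 kcal/mol (the sum: 34.3 kcal/mol): within the allowance; for this one step adding the median widens the miss. This step is itself among the 38 steps counted.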